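Start with the drawing: `Fc1ccccc1[N+:1]([CH-:2][CH:9]=[CH2:7])=[CH2:6]>>Fc1ccccc1[N:1]1[CH:2]=[CH:9][CH2:7][CH2:6]1`. On the left, N1 carries a formal positive charge and three groups. One is a phenyl ring with a fluorine on the ring carbon next to the carbon attached to N1. The second is a methylene end, C6, joined to N1 by a double bond. The third is a three-carbon chain: C2, attached to N1, bears one hydrogen and the formal negative charge; C2 is joined by a single bond to C9, which bears one hydrogen; and C9 is joined by a double bond to a second methylene end, C7. As drawn, from left to right, this step is a 1,5-electrocyclisation of a C-vinyl azomethine ylide. Read from end to end, the labelled atoms make one open chain, C6, N1, C2, C9, C7, with its drawn bonds running double, single, single, double. Hydrogen is the one substituent on its four carbons, and the fluorophenyl group is the one substituent on N1 beyond the chain. The fluorine and the phenyl ring keep all their bonds on both sides of the arrow. Now the changes. The two ends of the chain meet: the C6-C7 bond forms, so a ring closes. The N1-C6 bond drops to a single bond. The C9-C7 bond drops to a single bond. The C2-C9 bond rises to a double bond. The product, `Fc1ccccc1[N:1]1[CH:2]=[CH:9][CH2:7][CH2:6]1`, is a neutral five-membered ring holding one nitrogen, with the formal charges of the left side gone. New in it are that ring, closed at C6-C7, and the double bond at C2-C9; C6 and C7 now bear two hydrogens each as ring methylenes, and N1 bears three single bonds, one of them to the fluorophenyl group. Both barriers are electronic energies in the gas phase, counted from the reactant at its lowest located minimum, on geometries from B3LYP-D3(BJ)/def2-SVP. Between B3LYP-D3(BJ)/def2-SVP and ωB97M-V/def2-TZVP this step's barrier moves by -0.6 kcal/mol: from 8.7 kcal/mol to 8.1 kcal/mol. Its class, 49 steps computed alike, has a median of -1.6 kcal/mol for that change, with eight of ten from -1.9 kcal/mol to -0.7 kcal/mol: this step lies over the upper end of that span. In eight of ten or more of these steps the class's median, added to the barrier at B3LYP-D3(BJ)/def2-SVP, gave the barrier at ωB97M-V/def2-TZVP to within 0.9 kcal/mol: on a next step of the class computed alike allow for that much. For this step the sum did not come within the allowance: 7.1 kcal/mol, 1.0 kcal/mol from its barrier at ωB97M-V/def2-TZVP; without the median added the miss is 0.6 kcal/mol; this step is one of the 49 steps counted.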